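Student: How high is the barrier when the nitrogen-oxygen double bond inserts into a carbon-nitrogen bond here, and what does the transition state look like?

Tutor: Let me begin where a forecaster began who saw the drawn structures and nothing else. The forecaster thought at once of a four-centre exchange, in which the electron pairs would move poorly around a small closed array. On that ground it expected a high barrier. The forecaster reasoned that the carbon-nitrogen bond to be given up should cost more than an ordinary single bond, since the carbon belongs to an enamine-like unit with two amino groups. The forecaster judged that the amino nitrogen would be a poor leaving group from carbon. The forecaster argued that the nitrogen-oxygen double bond should be weak and polarised, which would make the addition feasible, but it thought that this would not ease the four-centre arrangement. For the geometry, the forecaster pictured the breaking carbon-nitrogen bond as stretched but not yet gone. It expected the new carbon-oxygen bond to be about as distant from completion, since oxygen attack on carbon should trail nitrogen attack on the nitroso nitrogen. With making and breaking both around the midpoint, the forecaster concluded that the transition state would be central.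

Now let us walk through the molecules themselves. The whole change reads `C=[C:2](N)[NH2:6].O[N:7]=[O:4]>>C=[C:2](N)[O:4][N:7](O)[NH2:6]`. To fix the names, partner A is `C=[C:2](N)[NH2:6]`, which bears C2 and N6, and partner B is `[O:4]=[N:7]O`, which bears O4 and N7. From the drawing you can see what has to happen. N7-N6 forms and C2-O4 forms, while C2-N6 breaks. The amino group leaves C2 and ends up on N7, and O4 takes its place on C2, giving `C=[C:2](N)[O:4][N:7]([NH2:6])O`. The reacting atoms C2, N6, N7 and O4 close a ring of four atoms at the transition state.

Start with the geometry of that ring. In the optimised saddle point the new bond from oxygen to carbon appears as C2-O4 at 1.97 Å at the transition state. The forecast of 1.85 Å for C2-O4 is 0.12 Å shorter than the calculated value and counts as a hit. The bond that the amino group gives up starts as C2-N6 at 1.42 Å at the reactant end of the path, and the saddle point has C2-N6 at 1.98 Å at the transition state. On that length, the forecast of 1.80 Å for C2-N6 is 0.18 Å shorter than the calculated value. The third bond of the set shows up as N7-N6 at 1.45 Å, to be set beside N7-N6 at 1.44 Å at the product end of the path.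

Lengths tell only part of it, and bond orders say how much of each change is done. A word on terms: by bond order is meant the Wiberg bond order in the IAO basis, by charge the IAO charge, at B3LYP-D3(BJ)/def2-SVP. For the nitrogen-nitrogen bond, N7-N6 stands at 95% of its change in bond order at the transition state. For the other two, C2-N6 stands at 62% of its change in bond order, and C2-O4 stands at 38% of its change in bond order. As to the sequence, along the path N7-N6 changes before C2-O4, and along the path N7-N6 changes before C2-N6. The motion across the saddle point has a single imaginary frequency of 463i cm-1; of the stretching of the three forming and breaking bonds in the imaginary mode, C2-N6 makes up 60%, and of the stretching of the three forming and breaking bonds in the imaginary mode, N7-N6 makes up 2%. Over the whole set, the three forming and breaking bonds have made 65% of their change in bond order on average at the transition state. Where the saddle point lies on the way from reactants to product is your second question: the blind forecast that the transition state would be central does not hold: the transition state is late.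

Electrons move between the molecules as well: partner A has given up 0.46 e of charge at the transition state. The frontier orbitals point the same way, because the gap from the HOMO of partner A to the LUMO of partner B at B3LYP-D3(BJ)/def2-SVP, 2.9 eV, is smaller than the gap from the HOMO of partner B to the LUMO of partner A at B3LYP-D3(BJ)/def2-SVP, 9.0 eV.

That leaves your first question, the height. Before any energy, the convention: energies are given in electronic energy at M06-2X/def2-TZVP//B3LYP-D3(BJ)/def2-SVP in the gas phase, unless something else is named, and a barrier is counted from the complex of the two partners. Bending the two molecules into their saddle-point shapes has its price, and the electronic distortion energy of partner A at B3LYP-D3(BJ)/def2-SVP in the gas phase, 70.0 kcal/mol, is larger than that of partner B, 30.9 kcal/mol. Against this stands an electronic interaction energy of -29.8 kcal/mol between the two distorted partners at the transition state at B3LYP-D3(BJ)/def2-SVP in the gas phase. The product end of the path is reached with a reaction energy in electronic energy between the minima at the two ends of the path at M06-2X/def2-TZVP//B3LYP-D3(BJ)/def2-SVP in the gas phase that comes to 33.6 kcal/mol. For the climb itself the calculation finds a barrier in electronic energy above the complex of the two partners at M06-2X/def2-TZVP//B3LYP-D3(BJ)/def2-SVP in the gas phase that comes to 86.3 kcal/mol. The blind forecast of 45.0 kcal/mol for the barrier in electronic energy above the complex of the two partners at M06-2X/def2-TZVP//B3LYP-D3(BJ)/def2-SVP in the gas phase lies 41.3 kcal/mol under the calculated value.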